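`N#CC[N:7]=[N+:9]=[N-:4].CC(=O)c1ccc([C:6]#[CH:1])cc1`

The azide chain runs N7, N9, N4: N7 carries a methylene group that ends in a cyano group, and N4 is the bare terminal nitrogen. The alkyne has a hydrogen on its terminal carbon C1, and its inner carbon C6 is attached to a benzene ring that bears an acetyl group. The reaction as drawn joins these two molecules: `N#CC[N:7]=[N+:9]=[N-:4].CC(=O)c1ccc([C:6]#[CH:1])cc1>>CC(=O)c1ccc(-[c:6]2[n:4][n:9][n:7](CC#N)[cH:1]2)cc1`. The step drawn here, read from left to right, is a 1,3-dipolar cycloaddition of an azide to an alkyne. Partner A is `N#CC[N:7]=[N+:9]=[N-:4]`, which bears N4, N7 and N9, and partner B is `[CH:1]#[C:6]c1ccc(C(C)=O)cc1`, which bears C1 and C6. Two bonds form, N7-C1 and N4-C6, one at each end of the azide chain. The cyanomethyl group therefore stays on N7, next to C1 and its hydrogen, while the ring with the acetyl group stays on C6, next to N4. The product, `CC(=O)c1ccc(-c2cn(CC#N)nn2)cc1`, carries a ring of five atoms.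

What can be expected from these groups? The forecaster reasoned that the cyanomethyl group on N7 and the acetyl group on the ring would activate the partners only weakly. The barrier was expected to be that of an uncatalysed addition of an azide to an alkyne. The forecaster reasoned that C1 would be the more electrophilic alkyne carbon, and that N4 would have to reach a conjugated carbon bearing the aryl group. The forecaster expected N7-C1 to be shorter and further developed at the transition state, and it expected N4-C6 to be longer.

The optimised transition state has N7-C1 at 2.16 Å and N4-C6 at 2.26 Å at the transition state. The forecast of 2.15 Å for N7-C1 came out 0.01 Å too short, which counts as a hit. On the distance to C6, the forecast of 2.30 Å for N4-C6 came out 0.04 Å too long, which counts as a hit. The product end of the path has N7-C1 measuring 1.36 Å at the product end of the path and N4-C6 measuring 1.37 Å. By bond order is meant the Wiberg bond order in the IAO basis, by charge the IAO charge, at B3LYP-D3(BJ)/def2-SVP. How far has each bond come on that measure? The forming bonds appear as N7-C1 with a bond order of 0.29 at the transition state and N4-C6 with a bond order of 0.26. N7-C1 has made 23% of its change in bond order, and N4-C6 has made 20% of its change in bond order. The blind forecast that N7-C1 would be further along than N4-C6 at the transition state does not hold: N7-C1 and N4-C6 are about equally far along at the transition state. Among the bonds present from the start, the structure has N9-N4 with a bond order of 2.17 at the transition state and C1-C6 with a bond order of 2.49. The transition state is early, and the path runs in one stage.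

Which pairing of frontier orbitals lies closer? The gap from the HOMO of partner A to the LUMO of partner B at B3LYP-D3(BJ)/def2-SVP, 5.8 eV, is larger than the gap from the HOMO of partner B to the LUMO of partner A at B3LYP-D3(BJ)/def2-SVP, 5.3 eV.

Now the energies. Unless something else is named, an energy here is a free energy (low modes after Grimme, 1 atm) at ωB97M-V/def2-TZVP on geometries from B3LYP-D3(BJ)/def2-SVP in the gas phase and a barrier is counted from the separated molecules. The calculation gives a 33.5 kcal/mol barrier above the separated molecules, in free energy (low modes after Grimme, 1 atm) at ωB97M-V/def2-TZVP//B3LYP-D3(BJ)/def2-SVP in the gas phase. The blind forecast of 35.0 kcal/mol for the barrier in free energy (low modes after Grimme, 1 atm) above the separated molecules at ωB97M-V/def2-TZVP//B3LYP-D3(BJ)/def2-SVP in the gas phase came out 1.5 kcal/mol too high, which counts as a hit. The step ends, in the calculation, at a reaction energy of -55.3 kcal/mol between the separate, relaxed molecules of the two sides, in free energy (low modes after Grimme, 1 atm) at ωB97M-V/def2-TZVP//B3LYP-D3(BJ)/def2-SVP in the gas phase.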